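`CCCC[c:6]1[n:2][n:4][n:9](C)[n:1]1`

The question is which bonds change in this step and how its computed barrier depends on the kind of calculation. A butyl chain sits on C6 and a methyl group on N9, with N1 and N2 flanking C6 and N1 and N4 flanking N9, in the reaction as drawn: `CCCC[c:6]1[n:2][n:4][n:9](C)[n:1]1>>CCCC[C:6]#[N+:1][N-:9]C.[N:2]#[N:4]`. The step drawn here, read from left to right, is a loss of dinitrogen from a 2,5-disubstituted tetrazole to a nitrile imine.

The reactant is one molecule, a five-membered ring built from one carbon atom, C6, and four nitrogen atoms, N1, N2, N4 and N9. Going round the ring from C6, the atoms run N2, N4, N9, N1, and N1 is bonded back to C6. C6 carries the butyl chain as its one substituent and N9 carries the methyl group; N1, N2 and N4 carry neither a substituent nor a hydrogen. Two bonds of the ring break: C6-N2 and N9-N4. These two bonds share no atom, so the ring opens at two places and one molecule gives two. No bond forms between atoms that are unbonded in the reactant. N2 and N4 leave as dinitrogen, `[N:2]#[N:4]`, in which N4-N2 is a triple bond. The other product is the open chain `CCCC[C:6]#[N+:1][N-:9]C`: C6 keeps the butyl chain and has a triple bond to N1, which bears a formal positive charge, and N9 keeps the methyl group and bears a formal negative charge.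

Geometries from B3LYP-D3(BJ)/def2-SVP; on them electronic energies in the gas phase, barriers from the reactant at its lowest located minimum. The barrier of this step: 44.0 kcal/mol at B3LYP-D3(BJ)/def2-SVP; 50.9 kcal/mol at ωB97M-V/def2-TZVP; the move, +6.9 kcal/mol. The 125 steps of its class computed alike show +7.9 kcal/mol in the median for that change, eight of ten between +6.8 kcal/mol and +9.0 kcal/mol: this step lies inside that span. The barrier at B3LYP-D3(BJ)/def2-SVP with the class's median added came within 1.1 kcal/mol of the barrier at ωB97M-V/def2-TZVP in eight of ten or more of these steps: allow for as much on a next step of the class. For this step the sum is 51.9 kcal/mol and the barrier at ωB97M-V/def2-TZVP 50.9 kcal/mol: 1.0 kcal/mol apart, within the allowance.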